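How high is the barrier to turning this amide bond? Start with the drawing: `[O:7]=[C:2]([c:5]1[nH:3]c(C)c(Cl)c1Cl)[N:1]([c:6]1sc2cc(C(O)=O)ccc2n1)[CH:4]1CC1`. The moving part is the bond C2-N1. The step is a turn around the carbon-nitrogen bond of an N-aryl amide. C2 carries O7 and, through C5, a pyrrole bearing a methyl group, chlorine atoms and the hydrogen on N3. N1 carries a cyclopropyl ring through C4 and a benzothiazole through C6, and the benzene half of that ring system holds a carboxylic acid. Turning the bond carries the groups on N1 past O7 and past the pyrrole. In the starting form C4 stands on the side of O7, and in the final form C6 does. The origin of both geometries and energies is OrbMol v2, a neural network potential.

The forecaster had the structures, the kind of step and a remark on the starting form, and no number, and judged C2-N1 a weak amide link, because N1 shared its lone pair with the electron-poor benzothiazole at C6 while the pyrrole at C5 also fed the carbonyl. That pointed to a barrier below that of an ordinary tertiary amide. The forecaster then added a little back, reasoning that the hydrogen on N3 reached the thiazole ring nitrogen in the starting form and that this contact had to break during the turn. In the final form a close contact between sulfur and O7 seemed able to hold the heteroaryl ring in plane and recover some stability. Yet the hydrogen bond was gone and the cyclopropyl ring pressed toward the chlorinated side of the pyrrole or toward N3, which placed the final form above the starting form. At the top of the barrier, the forecaster reasoned, N1 left the conjugation of the carbonyl and the axis stretched, while conjugation into the heteroaryl ring partly persisted and N1 pyramidalised only a little.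

Counting starts at the starting form, with gas-phase electronic energy. The computation shows a 3.1 kcal/mol barrier. The path started from a single starting conformer. The step ends 3.8 kcal/mol below its start, and that leaves a return barrier of 6.9 kcal/mol. The forecast of 13.0 kcal/mol for the barrier ended up 9.9 kcal/mol too high. The guess for end minus start, 3.0 kcal/mol, was 6.8 kcal/mol too high. OrbMol v2 was built to copy ωB97M-V with def2-TZVPD.

The geometry comes next, starting with the torsions about the axis. The torsion O7-C2-N1-C4 goes from about 15° in the starting form to 98° at the top of the barrier and to about 160° in the final form. In the starting form the dihedral angle O7-C2-N1-C6 is about -160°, at the top of the barrier -96°, in the final form about -20°. At the top of the barrier both groups on N1 lean away from O7, one on each face of the carbonyl plane. C2-N1 is 1.39 Å in the starting form, 1.44 Å at the top of the barrier and 1.38 Å in the final form, and the guess of 1.44 Å for the axis at the saddle point met the computed value. C2-O7 stands at 1.21 Å at the top of the barrier, against 1.22 Å in the starting form and 1.22 Å in the final form. The sum of the three bond angles at N1 moves from 360° through about 360° at the top of the barrier to 360°. In the starting form C2-C5 is 1.48 Å, at the top of the barrier 1.45 Å, in the final form 1.47 Å. A turn about C5-C2 comes with the motion: the departure from flat about C5-C2 is about 25° in the starting form, about 5° at the top of the barrier and about 25° in the final form. Just one of the two ways over the top was computed.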